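Which bonds have to be made and broken in `C[C@@H:9]([CH3:4])[O:7][C:2](C(F)(F)F)=[O:8]>>C[CH:9]=[CH2:4].FC(F)(F)[C:2](=[O:7])[OH:8]`?

As drawn, from left to right, this step is an ester pyrolysis (syn elimination of an acid from a carboxylic or carbonic ester).

Two bonds break, H4-C4 and C9-O7, and one forms, H4-O8. No reagent stands beside the ester on the left: one neutral molecule holds every atom that reacts, and two neutral molecules stand on the right.

What is the starting molecule? The reactant `C[CH:9]([CH3:4])[O:7][C:2](=[O:8])C(F)(F)F` is an ester. Its carbonyl carbon C2 carries a double bond to O8, a single bond to O7 and the trifluoromethyl group, whose three fluorines stand on the carbon next to C2. O7 links C2 to C9.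

What sits at C9 and C4? C9 is a secondary carbon: it bears O7, one hydrogen and two methyl groups. C4 is the carbon of one of these methyl groups, and H4 is one of its three hydrogens. The other methyl group stays on C9, and none of its bonds changes.

Which atoms lie between H4 and O8? The chain runs from H4 through C4, C9, O7 and C2 to O8. At the saddle point these reacting atoms form a ring of six atoms.

What comes out? The alkene `[CH2:4]=[CH:9]C` and the acid `[O:7]=[C:2]([OH:8])C(F)(F)F`. In the alkene, C4-C9 rises to a double bond, with a methylene end at C4, and C9 bears one hydrogen and the remaining methyl group. In the acid, O7-C2 rises to a double bond, C2-O8 drops to a single bond, and O8 bears the former H4 in a new hydroxyl group.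

In this class one molecule passes through the saddle point; level, geometries and harmonic frequencies: B3LYP-D3(BJ)/def2-SVP, gas phase; both barriers count from the reactant at its lowest located minimum. Vibrations keep half a quantum each even at absolute zero: the zero-point energy; its change on the way to the saddle point goes into the barrier. 43.0 kcal/mol in electronic energy, 38.5 kcal/mol with zero-point energy: a correction of -4.5 kcal/mol. Over 208 counted reactions of the class: a median of -4.7 kcal/mol, -5.1 kcal/mol to -4.2 kcal/mol for four in five. For a further reaction of the class: its electronic barrier less 4.7 kcal/mol, margin 0.5 kcal/mol: enough in at least four of five counted reactions. Here: 43.0 kcal/mol less 4.7 kcal/mol leaves 38.3 kcal/mol, against 38.5 kcal/mol computed: 0.2 kcal/mol apart, inside the margin.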